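Take the labelled reaction and look at which groups sit on or next to its reacting atoms: `O=c1o[cH:1][cH:7][cH:9][cH:5]1.COC[C:6](C(=O)OC)=[CH2:4]>>COC[C@:6]1(C(=O)OC)[C@@H:5]2C(=O)O[C@@H:1]([CH:7]=[CH:9]2)[CH2:4]1`. As drawn, from left to right, this step is a Diels-Alder reaction of a 2-pyrone with an alkene.

What are the two molecules on the left? One is the pyrone, `O=c1o[cH:1][cH:7][cH:9][cH:5]1`, a six-membered ring of five carbons and one oxygen, with a carbonyl group on the carbon beside that oxygen. You will find C1 bonded to the ring oxygen and C5 bonded to the carbonyl carbon, each carrying one hydrogen, with C7 and C9 between them. The other is `COC[C:6](C(=O)OC)=[CH2:4]`. What sits on its double bond? C6 carries a methoxymethyl group and a methyl ester group, while C4 is a methylene end with two hydrogens.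

Which atoms meet? C5-C6 forms and C1-C4 forms, and these are the two new bonds on the product side. Is any bond gone? None breaks as drawn. Three of the ring bonds do change: C7-C1 drops to a single bond, C5-C9 drops to a single bond, and C9-C7 rises to a double bond. In the alkene part, C6-C4 drops to a single bond.

The right side is one molecule, `COC[C@:6]1(C(=O)OC)[C@@H:5]2C(=O)O[C@@H:1]([CH:7]=[CH:9]2)[CH2:4]1`. Here C1 and C5 are bridgeheads, joined by three bridges: C7 and C9, C4 and C6, and the carbonyl carbon with the ring oxygen. What do you find at C6? It has four carbon neighbours and no hydrogen: C4, C5, the methoxymethyl carbon and the ester carbon. The drawing also fixes the configuration at C1, C5 and C6.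

All energies are electronic energies in the gas phase; by reaction energy is meant the difference between the separate, relaxed molecules of the two sides; both levels are run on one set of geometries, from B3LYP-D3(BJ)/def2-SVP. This step's reaction energy reads -25.9 kcal/mol at B3LYP-D3(BJ)/def2-SVP and -31.1 kcal/mol at ωB97M-V/def2-TZVP; the shift is -5.2 kcal/mol. Among the 317 steps counted for this class, the same change of level shifts the reaction energy by -5.2 kcal/mol in the median, by -6.4 kcal/mol to -4.2 kcal/mol in eight of ten; this step is among those counted and lies inside that span. With a further step of this class in hand, take 5.2 kcal/mol off its reaction energy at B3LYP-D3(BJ)/def2-SVP to estimate the one at ωB97M-V/def2-TZVP; the margin is 1.2 kcal/mol, that span's farthest reach from its median; the margin tells how well the one level can stand in for the other in this class, not how accurate either is. On this step -25.9 kcal/mol less 5.2 kcal/mol gives -31.1 kcal/mol, which is the value computed at ωB97M-V/def2-TZVP to the tenth.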